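`C[C:5]#[N+:6][CH2-:4].CC[C:9]#[CH:2]>>CC[C:9]1=[CH:2][CH2:4][N:6]=[C:5]1C`

`C[C:5]#[N+:6][CH2-:4].c1csc([C:9]#[CH:2])c1>>C[C:5]1=[N:6][CH2:4][CH:2]=[C:9]1c1cccs1`

Each of the two reactions drawn here, read from left to right, is a 1,3-dipolar cycloaddition of a nitrile ylide to an alkyne.

The ethyl member and the 2-thienyl member start from one and the same nitrile ylide, `C[C:5]#[N+:6][CH2-:4]`. Its methylene end, C4, bears the formal negative charge and N6 the formal positive charge, while C5, drawn with a triple bond to N6, carries a methyl group. The partner in each reaction is a terminal alkyne, with a hydrogen on C2 and the substituent on C9: `CC[C:9]#[CH:2]` in the ethyl member, `c1csc([C:9]#[CH:2])c1` in the 2-thienyl member. Two bonds form in each reaction, C5-C9 and C4-C2, and no bond is drawn as broken. C9-C2, triple in the alkyne, is drawn double in the product, and the carbon-nitrogen triple bond of the ylide is likewise drawn double there. The one group that is changed sits directly on C9, an atom of the new C5-C9 bond: an ethyl group in the ethyl member, and in the 2-thienyl member a thiophene ring attached through the carbon next to its sulfur. Each product is a five-membered ring with one nitrogen atom. In that ring, C4 is a methylene group between N6 and C2, and the substituent on C9 stands beside C5 and its methyl group.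

The energies in both media rest on the geometries optimised in the gas phase; the numbers compared are electronic energies at B3LYP-D3(BJ)/def2-SVP; a barrier means, for both members, the height above the separated molecules; gaps of 1.0 kcal/mol or less are left uncalled.

In the gas phase, the ethyl member has a barrier of 6.4 kcal/mol and the 2-thienyl member one of 4.1 kcal/mol; the gap is 2.3 kcal/mol, and the lower barrier is the 2-thienyl member's.

The ethyl member comes to a barrier of 7.3 kcal/mol in a conductor-like polarizable continuum model of toluene, the 2-thienyl member to one of 5.0 kcal/mol: the two lie 2.3 kcal/mol apart, and the 2-thienyl member has the lower barrier.

The ethyl member's barrier moves by +0.9 kcal/mol from the gas phase to the conductor-like model of toluene, the 2-thienyl member's by +0.9 kcal/mol; the gap, the 2-thienyl member's barrier less the ethyl member's, stays at -2.3 kcal/mol: unchanged to the tenth.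

Over 260 counted pairs, made of 262 reactions of this class, by size, the median move is 1.0 kcal/mol for a barrier and 0.2 kcal/mol for a gap, and eight gaps of ten move by 0.4 kcal/mol or less; where the gap is called in the gas phase, in 177 pairs, the order holds in the conductor-like model of toluene in 168, turns in none and is too close to call in 9; this pair is among those counted.

Turning to a further pair of the class, what the gap is in the gas phase serves as the estimate in the conductor-like model of toluene, and eight of ten stay within 0.4 kcal/mol of that; the barriers themselves move at least twice as far: 1.0 kcal/mol in the median against 0.2 kcal/mol; what is counted is what the change of medium does to a pair's gap, not the error of the continuum model.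

Worked on this pair: a move of 0.0 kcal/mol, within the allowance of 0.4 kcal/mol; the pair's order holds: the 2-thienyl member has the lower barrier in the gas phase and in the conductor-like model of toluene.

How often such an estimate holds was counted on some computed cases of the class; for further cases it may hold less often.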